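Which bonds have to be made and broken in `COc1cccc([C:6]2=[C:5](Cl)[CH2:1][O:8][C:4](=O)[CH2:2]2)c1>>COc1cccc([C:6]([C:5](Cl)=[CH2:1])=[CH2:2])c1.O=[C:4]=[O:8]`? Two bonds break, C2-C4 and C1-O8. The ring of the reactant has six atoms: C1, O8, C4, C2, C6 and C5. Breaking those two bonds opens it and cuts it into two pieces. Carbon dioxide leaves with C4 and O8, and C4 keeps its carbonyl oxygen. The remaining chain runs from C1 through C5 and C6 to C2. Along the way C5-C1, C2-C6 and O8-C4 each rise to a double bond, and C6-C5 drops to a single bond. Chlorine stays on C5, and the aryl ring with its methoxy group stays on C6.

As drawn, from left to right, this step is a retro-hetero-Diels-Alder loss of carbon dioxide from a 3,6-dihydro-2-pyranone to a diene.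

A careful reader asks at once what a barrier for this step is a barrier of. The saddle point and the minima on both sides were optimised at B3LYP-D3(BJ)/def2-SVP in the gas phase, and every other level here is a single-point energy on those structures. What does each of those other levels do to the barrier? How high does the barrier stand at each of them? And how do the two sides of the reaction stand against each other? For all that comes next, energies are given in electronic energy at B3LYP-D3(BJ)/def2-SVP in the gas phase, unless something else is named, and a barrier is counted from the reactant at its lowest located minimum.

The first question needs a reference, and the reference is the level of the geometry. Begin with the two levels that share a basis set with each other: set against B3LYP-D3(BJ)/def2-SVP, B3LYP/6-31G(d)//B3LYP-D3(BJ)/def2-SVP moves the barrier, counted from the reactant at its lowest located minimum, by 0.1 kcal/mol, which counts as about the same, both in electronic energy in the gas phase. The second of that pair comes next: set against B3LYP-D3(BJ)/def2-SVP, B3LYP-D3(BJ)/6-31G(d)//B3LYP-D3(BJ)/def2-SVP lowers the barrier, counted from the reactant at its lowest located minimum, by 1.4 kcal/mol, both in electronic energy in the gas phase. The remaining level has a functional and a basis set of its own: set against B3LYP-D3(BJ)/def2-SVP, ωB97X-D/6-311+G(d,p)//B3LYP-D3(BJ)/def2-SVP raises the barrier, counted from the reactant at its lowest located minimum, by 4.0 kcal/mol, both in electronic energy in the gas phase.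

With the shifts in hand, what are the barriers themselves? The level of the geometry gives a 39.2 kcal/mol barrier in electronic energy above the reactant at its lowest located minimum at B3LYP-D3(BJ)/def2-SVP in the gas phase. The first of the pair carries a 39.3 kcal/mol barrier in electronic energy above the reactant at its lowest located minimum at B3LYP/6-31G(d)//B3LYP-D3(BJ)/def2-SVP in the gas phase. Its partner carries a 37.8 kcal/mol barrier in electronic energy above the reactant at its lowest located minimum at B3LYP-D3(BJ)/6-31G(d)//B3LYP-D3(BJ)/def2-SVP in the gas phase. The remaining level brings a 43.1 kcal/mol barrier in electronic energy above the reactant at its lowest located minimum at ωB97X-D/6-311+G(d,p)//B3LYP-D3(BJ)/def2-SVP in the gas phase.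

A barrier leaves one thing open: where the diene and carbon dioxide stand, once they have parted, against the ring they came from. The level of the geometry answers with a 3.5 kcal/mol reaction energy in electronic energy between the separate, relaxed molecules of the two sides at B3LYP-D3(BJ)/def2-SVP in the gas phase. For the first of the pair, the answer is a -0.4 kcal/mol reaction energy in electronic energy between the separate, relaxed molecules of the two sides at B3LYP/6-31G(d)//B3LYP-D3(BJ)/def2-SVP in the gas phase. Its partner has a 3.8 kcal/mol reaction energy in electronic energy between the separate, relaxed molecules of the two sides at B3LYP-D3(BJ)/6-31G(d)//B3LYP-D3(BJ)/def2-SVP in the gas phase. The remaining level brings a 0.2 kcal/mol reaction energy in electronic energy between the separate, relaxed molecules of the two sides at ωB97X-D/6-311+G(d,p)//B3LYP-D3(BJ)/def2-SVP in the gas phase.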